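`CC/[C:9]([CH:7]=[CH2:3])=[CH:11]/[CH:1]=[CH:6]\[CH3:5]>>CC[C:9](=[CH:7]/[CH3:3])/[CH:11]=[CH:1]\[CH:6]=[CH2:5]`

`c1ccc(/[C:9]([CH:7]=[CH2:3])=[CH:11]/[CH:1]=[CH:6]\[CH3:5])cc1>>c1ccc([C:9](=[CH:7]/[CH3:3])/[CH:11]=[CH:1]\[CH:6]=[CH2:5])cc1`

The two reactions shown share their class: either one, taken from left to right as drawn, is a [1,7]-sigmatropic hydrogen shift.

The ethyl member and the phenyl member are built on the same open carbon chain, which runs C3, C7, C9, C11, C1, C6, C5. On the left-hand side of each reaction stands a triene with a methylene end at C3 and a methyl end at C5. On the right-hand side stands an isomeric triene with the two ends exchanged: the methyl end is at C3 and the methylene end at C5. In both reactions the right-hand side has a bond that the left-hand side has not, H5-C3, and the H5-C5 bond is gone. Along the chain, C5-C6, C1-C11 and C9-C7 each rise to a double bond, while C6-C1, C11-C9 and C7-C3 each drop to a single bond. The one group that is changed stands on C9: an ethyl group in the ethyl member, a phenyl group in the phenyl member. C9 carries this group on both sides of each reaction, and C9 is itself an atom whose bonds change. From C9 it is two bonds along the chain to C3 and four bonds to C5, the two carbons that hold H5 on the one side or the other.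

Lower means more negative or less positive, and a lower member is named only where the two differ by more than 1.0 kcal/mol; neither the level nor the medium changes: each number is a reaction energy at B3LYP-D3(BJ)/def2-SVP in the gas phase; both reaction energies are defined alike: the difference between the reactant and the product, each at its lowest located minimum, with the left-hand side subtracted; structures are not part of the comparison: reactants and products are those of B3LYP-D3(BJ)/def2-SVP, and so are the harmonic frequencies; in the free energies the temperature is 298.15 K and each molecule is an ideal gas at 1 atm.

The reaction energies in electronic energy are 2.6 kcal/mol (the ethyl member) and 1.5 kcal/mol (the phenyl member); the difference comes to 1.1 kcal/mol, and the lower value belongs to the phenyl member.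

In free energy, 2.7 kcal/mol is computed as the reaction energy of the ethyl member, 1.5 kcal/mol as that of the phenyl member; the difference comes to 1.2 kcal/mol, and the lower value belongs to the phenyl member.

The difference, the phenyl member's reaction energy less the ethyl member's, is itself a reaction energy: that of a formal exchange, the phenyl member's reaction run forwards and the ethyl member's run backwards.

On going from electronic energy to free energy the reaction energy of the ethyl member shifts by +0.1 kcal/mol, the one of the phenyl member by 0.0 kcal/mol; the difference was -1.1 kcal/mol and becomes -1.2 kcal/mol: a change of 0.1 kcal/mol.

From 63 reactions of this class 140 pairs were formed and counted: this change of the kind of energy shifts a reaction energy by 0.3 kcal/mol and the difference within a pair by 0.5 kcal/mol, median sizes; in eight pairs out of ten the difference changes by at most 0.8 kcal/mol; 90 pairs can be ranked in electronic energy, and in free energy the ranking is unchanged in 80, reversed in none and lost, as too close, in 10; this pair is part of that count.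

For a pair of the class that was not counted, take the difference in free energy to be its value in electronic energy: within 0.8 kcal/mol of that value eight times out of ten; of the 90 ranked pairs the ranking survives in 80; for a single reaction energy the median shift, 0.3 kcal/mol, is not above the 0.5 kcal/mol by which a difference changes; the 0.8 kcal/mol reflects how the differences scatter, not how accurate the harmonic treatment is.

Carried over unchanged, this pair's difference would be off by 0.1 kcal/mol, within the 0.8 kcal/mol allowed; in electronic energy as in free energy, the lower reaction energy belongs to the phenyl member.

How often such an estimate holds was counted on some computed cases of the class; for further cases it may hold less often.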